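`C[O:4][CH2:7][CH:2](N)[O:9]O`

A methoxy group sits on the methylene carbon C7, and an amino group and a hydroperoxy group sit on its neighbour C2, in the step `C[O:4][CH2:7][CH:2](N)[O:9]O>>C[O:4][CH:2](N)[CH2:7][O:9]O`.

In this step, as in every member of its class, two carbon-oxygen bonds form and two carbon-oxygen bonds break; the members are steps that start from one molecule, all from two public data sets and recomputed here. Of a structure only the changing bonds, and which of them have an atom in common, decide on membership; 9 non-hydrogen atoms is the largest member's size.

What else stands at the reacting atoms? C2 also bears one hydrogen, and C7 bears two. The two carbons are bonded to each other. The methoxy group is attached through O4, the hydroperoxy group through O9. O4 carries a methyl group, and O9 carries a hydroxyl group.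

Which bonds go? C7-O4 breaks, which takes the methoxy oxygen off the methylene carbon. C2-O9 breaks, which takes the peroxy oxygen off the carbon with the amino group.

Which bonds take their place? C2-O4 forms and C7-O9 forms. At the saddle point the reacting atoms form a ring of four atoms: C2, C7, O4 and O9.

What is new in the product? In `C[O:4][CH:2](N)[CH2:7][O:9]O`, C2 bears the methoxy group next to the amino group and its one hydrogen, and C7 bears the hydroperoxy group beside its two hydrogens.

Barriers from the minimum at the reactant end of the path, in electronic energy, in the gas phase, on geometries optimised at B3LYP-D3(BJ)/def2-SVP.

This step's barrier reads 73.6 kcal/mol at M06-2X/def2-TZVP and 69.2 kcal/mol at ωB97M-V/def2-TZVP, a move by -4.4 kcal/mol. The 127 steps of its class computed alike show -5.4 kcal/mol in the median for that change, eight of ten between -6.3 kcal/mol and -3.8 kcal/mol: this step lies inside that span. A next step of this class computed alike: its barrier at M06-2X/def2-TZVP plus the class's median, give or take 1.6 kcal/mol, is what to expect at ωB97M-V/def2-TZVP: it held in eight of ten or more of these steps. This step's own barriers, 73.6 kcal/mol at M06-2X/def2-TZVP and 69.2 kcal/mol at ωB97M-V/def2-TZVP, differ by 4.4 kcal/mol; the class's median added gives a sum of 68.2 kcal/mol, 1.0 kcal/mol away: within the allowance. This step belongs to the 127 steps counted.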